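`C[C:4]#[N+:2][O-:1].CC(C)N(C)[C:8]#[N:9]`

A methyl group sits on C4, and a nitrogen carrying a methyl group and an isopropyl group sits on C8, in `C[C:4]#[N+:2][O-:1].CC(C)N(C)[C:8]#[N:9]>>CC(C)N(C)[c:8]1[o:1][n:2][c:4](C)[n:9]1`. As drawn, from left to right, this step is a 1,3-dipolar cycloaddition of a nitrile oxide to a nitrile.

What is each molecule on the left? `C[C:4]#[N+:2][O-:1]` is the nitrile oxide, a chain of C4, N2 and O1 with a triple bond between C4 and N2, a positive formal charge on N2 and a negative one on O1. `CC(C)N(C)[C:8]#[N:9]` is the nitrile: C8 carries the amino nitrogen and is joined by a triple bond to N9, the end of the cyano group.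

What is the molecule on the right? `C[c:4]1[n:2][o:1][c:8](N(C)C(C)C)[n:9]1` is an oxadiazole, a neutral five-membered ring that runs O1, N2, C4, N9, C8 and back to O1.

Which bonds are new? Two bonds form: C4-N9 joins the carbon of the nitrile oxide to the nitrogen of the cyano group, and O1-C8 joins the oxygen to the cyano carbon.

Which bonds are gone? None breaks as drawn. C4-N2 and N9-C8, triple bonds on the left, stand as ring bonds on the right, and the formal charges on N2 and O1 are absent there.

Both levels are run on one set of geometries, from B3LYP-D3(BJ)/def2-SVP; each reaction energy is taken between the separate, relaxed molecules of the two sides; the energies are electronic, in the gas phase.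

At M06-2X/def2-TZVP this step's reaction energy is -63.1 kcal/mol; at ωB97M-V/def2-TZVP it is -67.7 kcal/mol, a shift of -4.6 kcal/mol.

For this class (66 counted steps), the shift has a median of -3.9 kcal/mol, eight of ten from -4.5 kcal/mol to -2.7 kcal/mol; among those counted, this step lies under that span.

With a further step of this class in hand, take 3.9 kcal/mol off the value at M06-2X/def2-TZVP, and the result estimates that step's reaction energy at ωB97M-V/def2-TZVP, with a margin of 1.2 kcal/mol, that span's farthest reach from its median; it is the shift's spread that the margin measures: how near either level comes to the true value is another matter.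

Applied to this step, the rule turns -63.1 kcal/mol into -67.0 kcal/mol (less 3.9 kcal/mol); the value computed at ωB97M-V/def2-TZVP is -67.7 kcal/mol; the difference, 0.7 kcal/mol, is inside the margin; since the margin is the span's longer side, a step beyond the end nearer the median can still lie inside it.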